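Question: for the rearrangement `c1cc[c:8]([CH-:4][O:7][CH2:9][CH:5]=[CH2:6])cc1>>c1cc[c:8]([C@@H:4]([CH2:6][CH:5]=[CH2:9])[O-:7])cc1`, how high is the barrier at the level of the geometries, and what does each other level give for it?

The bonds change within a ring of five atoms at the saddle point: C4, O7, C9, C5 and C6. In the reactant `c1cc[c:8]([CH-:4][O:7][CH2:9][CH:5]=[CH2:6])cc1` the carbon C4 carries the formal negative charge. It is bonded to the ring carbon C8 of the phenyl group and to the ether oxygen O7. O7 holds the allyl group through the methylene C9, and C9 is joined to C5, which is drawn with a double bond to the terminal carbon C6. In the product `c1cc[c:8]([C@@H:4]([CH2:6][CH:5]=[CH2:9])[O-:7])cc1` the allyl group hangs on C4 by its other end, and the formal negative charge stands on O7. Two bonds as drawn are thus exchanged. C6-C4 forms. C9-O7 breaks. Within the allyl unit the double bond moves over: C6-C5 drops to a single bond, and C5-C9 rises to a double bond. The phenyl group is drawn alike on both sides.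

The saddle point and the minima on both sides of it were optimised at B3LYP-D3(BJ)/def2-SVP, and every other level is a single point on those structures. As for the convention, unless something else is named, an energy here is an electronic energy at B3LYP-D3(BJ)/def2-SVP in the gas phase, and a barrier is counted from the reactant at its lowest located minimum.

How high is the climb at the geometries' own level? The calculation gives a barrier in electronic energy above the reactant at its lowest located minimum at B3LYP-D3(BJ)/def2-SVP in the gas phase that comes to 5.2 kcal/mol. What is the energy of the product against the reactant? The calculation gives a reaction energy in electronic energy between the separate, relaxed molecules of the two sides at B3LYP-D3(BJ)/def2-SVP in the gas phase that comes to -21.5 kcal/mol.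

How does the number move at the other levels? They are taken one after another. For the same step the calculation gives a barrier in electronic energy above the reactant at its lowest located minimum at ωB97X-D/def2-SVP//B3LYP-D3(BJ)/def2-SVP in the gas phase that comes to 10.6 kcal/mol. Against the geometries' own level, in electronic energy in the gas phase, the change from B3LYP-D3(BJ)/def2-SVP to ωB97X-D/def2-SVP//B3LYP-D3(BJ)/def2-SVP raises the barrier, counted from the reactant at its lowest located minimum, by 5.4 kcal/mol. The reaction energy here is a reaction energy in electronic energy between the separate, relaxed molecules of the two sides at ωB97X-D/def2-SVP//B3LYP-D3(BJ)/def2-SVP in the gas phase that comes to -23.5 kcal/mol.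

Next, the calculation gives a barrier in electronic energy above the reactant at its lowest located minimum at ωB97X-D/def2-TZVP//B3LYP-D3(BJ)/def2-SVP in the gas phase that comes to 10.0 kcal/mol. Again, in electronic energy in the gas phase, the change from B3LYP-D3(BJ)/def2-SVP to ωB97X-D/def2-TZVP//B3LYP-D3(BJ)/def2-SVP raises the barrier, counted from the reactant at its lowest located minimum, by 4.8 kcal/mol. Beside it stands a reaction energy in electronic energy between the separate, relaxed molecules of the two sides at ωB97X-D/def2-TZVP//B3LYP-D3(BJ)/def2-SVP in the gas phase that comes to -26.3 kcal/mol.

For the remaining level the calculation gives a barrier in electronic energy above the reactant at its lowest located minimum at M06-2X/def2-TZVP//B3LYP-D3(BJ)/def2-SVP in the gas phase that comes to 10.5 kcal/mol. The reaction energy is a reaction energy in electronic energy between the separate, relaxed molecules of the two sides at M06-2X/def2-TZVP//B3LYP-D3(BJ)/def2-SVP in the gas phase that comes to -22.9 kcal/mol. As for the shift, in electronic energy in the gas phase, the change from B3LYP-D3(BJ)/def2-SVP to M06-2X/def2-TZVP//B3LYP-D3(BJ)/def2-SVP raises the barrier, counted from the reactant at its lowest located minimum, by 5.3 kcal/mol.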